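You want the bonds that have to be made and broken, labelled atom by labelled atom? Read them off the drawing: `C=CC[N+:9](=[CH2:3])[O-:5].COC[CH:7]=[CH2:1]>>C=CC[N:9]1[CH2:3][C@@H:7](COC)[CH2:1][O:5]1`. As drawn, from left to right, this step is a 1,3-dipolar cycloaddition of a nitrone to an alkene. Take the left-hand molecule, `C=CC[N+:9](=[CH2:3])[O-:5]`. N9 carries the positive formal charge and O5 the negative one; N9 is double-bonded to the methylene carbon C3 and also bears an allyl group. Its partner, `[CH2:1]=[CH:7]COC`, has a terminal methylene carbon, C1, double-bonded to C7, and C7 bears a methoxymethyl group. What has to be made? Two bonds form: C3-C7 and O5-C1. Which alkene carbon bonds to which end of the nitrone? O5 bonds to the unsubstituted C1, and C3 bonds to C7, the carbon with the methoxymethyl group. What happens to the drawn double bonds? C3-N9 drops to a single bond, and C7-C1 drops to a single bond. Now look at the product, `C=CC[N:9]1[CH2:3][C@@H:7](COC)[CH2:1][O:5]1`: you have a ring of five atoms, N9, C3, C7, C1 and O5, and neither N9 nor O5 carries a formal charge. C7 is a stereocentre there, drawn with one configuration. All barriers rest on electronic energies from B3LYP-D3(BJ)/def2-SVP; the structures are the gas-phase ones throughout, and a solvent model is laid on them in single-point calculations; barriers are heights above the separated molecules. In the gas phase this step's barrier is 6.3 kcal/mol; in a conductor-like polarizable continuum model of toluene it is 8.0 kcal/mol: the change of medium shifts the barrier by +1.7 kcal/mol. With 489 steps of this class counted, the shifts centre on a median of +1.6 kcal/mol, with eight of ten inside +0.9 kcal/mol to +2.4 kcal/mol; this step belongs to those counted and lies within that span. Should a further step of the class come up, the class's rule gives that step's barrier in the conductor-like model of toluene as the one in the gas phase plus 1.6 kcal/mol; the margin that goes with the estimate is 0.8 kcal/mol, the span's greatest distance from the median; the margin tells how well the one medium's barrier can stand in for the other's, nothing on the continuum model's accuracy. Carried out on this step, the rule gives 6.3 kcal/mol plus 1.6 kcal/mol, that is 7.9 kcal/mol, while the conductor-like model of toluene gives 8.0 kcal/mol, so that 0.1 kcal/mol lies between the two, inside the margin; the barrier in the gas phase, left as it is, lies 1.7 kcal/mol from the value computed in the conductor-like model of toluene.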